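`C[N:1]=[N+:4]=[N-:3].C[C:2]([N+](=O)[O-])=[CH2:9]>>C[N:1]1[N:4]=[N:3][CH2:9][C@:2]1(C)[N+](=O)[O-]`

`Clc1ccc([N:1]=[N+:4]=[N-:3])cc1.C[C:2]([N+](=O)[O-])=[CH2:9]>>C[C@:2]1([N+](=O)[O-])[N:1](c2ccc(Cl)cc2)[N:4]=[N:3][CH2:9]1`

As drawn, from left to right, either reaction is a 1,3-dipolar cycloaddition of an azide to an alkene.

One thing changes between the two structures: the group on N1 of the azide is a methyl in the methyl member and a 4-chlorophenyl ring in the 4-chlorophenyl member. One partner is methyl azide in the methyl member and 4-chlorophenyl azide in the 4-chlorophenyl member: a chain of three nitrogens, running N1, N4, N3, with the formal plus charge on N4 in the middle and the formal minus charge on N3 at the free end. In the 4-chlorophenyl member the chlorine stands on the ring carbon opposite the one bonded to N1. The other partner is the same nitroalkene in both: its double bond runs from C2, which carries a methyl and a nitro group, to C9, a methylene end.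

Two bonds form in both reactions: N1-C2 and N3-C9. C2-C9 drops to a single bond, and so does N1-N4. Nothing leaves either molecule. The changed group sits directly on N1, an atom that gains a new bond; the chlorine is further off, out on the ring. Each product is a triazoline, a five-membered ring of N1, N4, N3, C9 and C2, with a double bond drawn between N4 and N3. C2 carries the methyl and the nitro group beside its two ring bonds, and N1 carries the group that differs.

Each structure is the one optimised at B3LYP-D3(BJ)/def2-SVP, whatever the level of its energy; which barrier is the lower is said only for gaps over 1.0 kcal/mol; the numbers compared are electronic energies in the gas phase; the two barriers have one kind of zero: the separated molecules.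

At M06-2X/def2-TZVP one finds a barrier of 17.8 kcal/mol for the methyl member and of 19.5 kcal/mol for the 4-chlorophenyl member; the gap is 1.7 kcal/mol, and the lower barrier is the methyl member's.

At ωB97M-V/def2-TZVP the barrier is 16.2 kcal/mol for the methyl member and 17.2 kcal/mol for the 4-chlorophenyl member; the gap, 1.0 kcal/mol, is too close to call.

Set against M06-2X/def2-TZVP, ωB97M-V/def2-TZVP moves the methyl member's barrier by -1.6 kcal/mol and the 4-chlorophenyl member's by -2.3 kcal/mol; the 4-chlorophenyl member's barrier less the methyl member's makes a gap of +1.7 kcal/mol before the change and of +1.0 kcal/mol after, a move of 0.7 kcal/mol.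

Taking the counted pairs of the class together, 490 pairs of 505 reactions, the sizes of the moves have these medians: 2.3 kcal/mol for a barrier, 0.2 kcal/mol for a gap; for eight of ten gaps the move is 0.4 kcal/mol or less; 271 of the pairs have a gap that is called at M06-2X/def2-TZVP: at ωB97M-V/def2-TZVP the order is kept in 256 of these, turned round in none and too close to call in 15; this pair is among those counted.

Turning to a further pair of the class, what the gap is at M06-2X/def2-TZVP serves as the estimate at ωB97M-V/def2-TZVP, and 0.4 kcal/mol is what eight of ten keep within; the barriers themselves move at least twice as far: 2.3 kcal/mol in the median against 0.2 kcal/mol; what is counted is how the change of level carries through a pair, not the error of either level.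

This pair's gap moves by 0.7 kcal/mol, beyond the 0.4 kcal/mol that eight of ten keep; and the order that is called at M06-2X/def2-TZVP cannot be called at ωB97M-V/def2-TZVP.

How often such an estimate holds was counted on some computed cases of the class; for further cases it may hold less often.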